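In `C[C:4](=[O:10])[CH:6]=[C:8]=[O:5].C[C:9](c1c(F)c(F)c(F)c(F)c1F)=[O:1]>>C[C:4]1=[CH:6][C:8](=[O:5])[O:1][C@@:9](C)(c2c(F)c(F)c(F)c(F)c2F)[O:10]1` the bonds to be made are O10-C9 and C8-O1, and what has to give way is one bond of each of the double bonds O10-C4, C6-C8 and C9-O1. The step drawn here, read from left to right, is a [4+2] cycloaddition of an alpha-oxoketene with a carbonyl compound to a 1,3-dioxin-4-one. The alpha-oxoketene `C[C:4](=[O:10])[CH:6]=[C:8]=[O:5]` carries a methyl group on C4, and C4 is double-bonded to O10 and single-bonded to C6. C6 bears one hydrogen and a double bond to C8, and C8 bears a further double bond to O5, placing C8 between two double bonds. O10, C4, C6 and C8 are the four atoms that this molecule brings to the new ring, while O5 stays outside it. The partner `C[C:9](c1c(F)c(F)c(F)c(F)c1F)=[O:1]` is a ketone: C9 is double-bonded to O1 and bears a methyl group and a pentafluorophenyl ring, with fluorine on all five free positions of that ring. C9 and O1 are the two atoms that it brings. All the species as drawn are neutral, with no formal charge on any atom. O10 attacks C9 and O1 joins C8, and each of these new bonds links one molecule to the other. O10-C4, C6-C8 and C9-O1 each drop to a single bond, and C4-C6 rises to a double bond. C8-O5 is drawn as a double bond on both sides of the reaction. New in the product is a six-membered ring holding two oxygens, O1 and O10, both bound to C9. C9 now bears these two ring oxygens, its methyl group and the pentafluorophenyl ring, and it is a stereocentre, drawn in one configuration. Both barriers are electronic energies in the gas phase, counted from the complex of the two partners, on geometries from B3LYP-D3(BJ)/def2-SVP. From the separated molecules this step's barrier at B3LYP/def2-SVP reads 4.6 kcal/mol; they first bind to a complex 4.8 kcal/mol below them, and from that complex the barriers here are counted. The depth of the complex is no sharp number here: in a double-zeta basis close partners borrow each other's basis functions, and that lowers both the complex and the transition state by a few kcal/mol against the separated molecules. At B3LYP/def2-SVP this step's barrier is 9.4 kcal/mol, at B3LYP-D3(BJ)/def2-SVP 8.8 kcal/mol: a move by -0.6 kcal/mol. Among the 248 steps of its class computed alike the median move is -0.7 kcal/mol; between -1.7 kcal/mol and +1.4 kcal/mol lie eight of ten: this step lies inside that span. In eight of ten or more of these steps the class's median, added to the barrier at B3LYP/def2-SVP, gave the barrier at B3LYP-D3(BJ)/def2-SVP to within 2.1 kcal/mol: on a next step of the class computed alike allow for that much. For this step too the sum came within the allowance: 8.7 kcal/mol, 0.1 kcal/mol from its barrier at B3LYP-D3(BJ)/def2-SVP; with nothing added the two barriers lie 0.6 kcal/mol apart; this step is one of the 248 steps counted.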